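What can anyone know of this step before any calculation? The forecaster could see the structures and the bonds that change, and it could see no number of the calculation. The step as drawn is `C(c1oc2[c:9]([cH:1][c:6](O)cc2c(c1)=O)[O:7][CH2:10][CH:8]=[CH2:5])Cc1ccccc1>>C(Cc1ccccc1)c1cc(c2c([C:9](=[O:7])[C@H:1]([CH2:5][CH:8]=[CH2:10])[C:6](=C2)O)o1)=O`. What happens here is a Claisen rearrangement of an allyl aryl ether.

What can be read off the drawing alone? In the reactant O7 links C9 of the benzo ring to the allyl chain through C10, and the terminal alkene carbon is C5. C1 carries a hydrogen and stands between C9 and C6, and C6 bears a hydroxy group. Between reactant and product C5-C1 forms and C10-O7 breaks. The alkene of the reactant joins C5 and C8, and in the product it joins C8 and C10. In the product C1 bears the hydrogen and the allyl group, and C9 is a carbonyl carbon. The drawing gives atoms and links, and it gives no energy and no distance. Two things have to be known beyond it: what the step costs, and what the transition state looks like.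

What should the change cost? The forecaster reasoned that the product gives up the benzene-like ring, and that the barrier should pay for that loss. It expected the hydroxy group on C6 to ease bond formation at C1 slightly. The forecaster argued that the benzo ring should cost a little less to disturb than benzene. It expected these effects to bring the barrier down somewhat.

And the transition state? The forecaster pictured it as dissociative, with an allyl fragment held between the oxygen and the ring. The forecaster reasoned that the carbon-oxygen bond should stretch before the new bond forms. It expected C10-O7 to be the shorter of the two distances at the transition state, with C5-C1 the longer.

How large is the barrier, and on what scale? Gas-phase electronic energy is meant, measured from the minimum at the start of the path. Both geometries and energies come from a neural network potential named OrbMol v2. The step faces a 33.9 kcal/mol barrier. The blind guess of 35.0 kcal/mol for the barrier came out 1.1 kcal/mol too high. For the product the calculation reports a reaction energy of 4.6 kcal/mol, from one end of the path to the other. The path began from one starting conformer.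

What do the bonds look like at the saddle point? Wiberg bond orders are those of GFN2-xTB. The two bonds that form and break carry a bond order of 0.36 for C5-C1 at the saddle and a bond order of 0.34 for C10-O7. Around the ring carbons stand a bond order of 1.23 for C9-C1, a bond order of 1.19 for C1-C6 and a bond order of 1.43 for O7-C9. The allyl chain shows a bond order of 1.47 for C8-C10 and a bond order of 1.46 for C5-C8.

Orders are one measure of a bond; what about the distances themselves? For the bond that breaks, the reactant has a C10-O7 separation of 1.44 Å at the path's reactant end. Against that stands C10-O7 at 2.03 Å at the saddle point. The guess of 2.12 Å for C10-O7 ended up 0.09 Å too long. The bond that forms remains to be asked about, and the product has C5-C1 of length 1.56 Å at the product end of the path. Set beside it is C5-C1 at 2.15 Å at the transition state. The guess of 2.28 Å for C5-C1 ended up 0.13 Å too long. The potential stands in for ωB97M-V/def2-TZVPD. The energy of the saddle point was lowered by three tenths of a kcal/mol, a correction fitted to DFT on steps of this kind.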